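Bonds made and broken, by atom label, in `Brc1ccc([CH2:5][OH:4])cc1.C/[CH:9]=[N:3]/C>>Brc1ccc([CH:5]=[O:4])cc1.C[CH2:9][NH:3]C`: H5-C9 and H4-N3 form, H5-C5 and O4-H4 break. As drawn, from left to right, this step is an uncatalysed transfer of two hydrogens from an alcohol to an imine.

What is the molecule that holds H5 and H4? `[OH:4][CH2:5]c1ccc(Br)cc1` is a primary alcohol on a benzene ring. C5 is the carbon joined to the ring, and it bears O4 and two hydrogens, of which H5 is the one on the list of changing bonds. O4 bears H4. The ring, six carbons as drawn, carries a bromine atom para to C5, and that bromine stands on the same side of the equation unchanged.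

What is the other molecule? `C/[CH:9]=[N:3]/C` is a small open-chain imine, with C9 and N3 joined by a double bond. C9 bears one hydrogen and a methyl group. N3 bears a methyl group and no hydrogen.

Which atom receives which hydrogen? H5 starts on C5 and ends on C9. H4 starts on O4 and ends on N3. So one hydrogen passes from carbon to carbon, and the other from oxygen to nitrogen. The methyl groups and the ring keep all their bonds.

What is new in the products? C5-O4 rises to a double bond, and C5 now bears the ring and one hydrogen: `[O:4]=[CH:5]c1ccc(Br)cc1` is an aldehyde. C9-N3 drops to a single bond. C9 now bears two hydrogens and its methyl group, N3 bears the former H4 and its methyl group, and `CCNC` is a secondary amine.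

Counted from the separated molecules: electronic energies, gas phase, geometries from B3LYP-D3(BJ)/def2-SVP throughout. The barrier of this step: 16.1 kcal/mol at B3LYP-D3(BJ)/def2-SVP; 21.1 kcal/mol at B3LYP-D3(BJ)/def2-TZVP; the move, +5.0 kcal/mol. Over 31 steps of the class, computed alike, that change has a median of +6.1 kcal/mol; its middle eight tenths run from +5.0 kcal/mol to +7.1 kcal/mol: this step lies at the lower edge of that span. Add the class's median to a barrier at B3LYP-D3(BJ)/def2-SVP: in eight of ten or more of these steps the sum lay within 1.1 kcal/mol of the barrier at B3LYP-D3(BJ)/def2-TZVP; on a next step of the class allow for as much. Held against this step: the sum, 22.2 kcal/mol, lies 1.1 kcal/mol from the barrier at B3LYP-D3(BJ)/def2-TZVP, 21.1 kcal/mol: inside the allowance.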